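What has to be made and what has to be lost in `C[C:2](/[CH:10]=[CH:3]\[CH:5]=[C:11](\c1ccccn1)[CH:6]=[CH2:1])=[CH2:4]>>C/[C:2]1=[CH:10]/[CH:3]=[CH:5]\[C:11](c2ccccn2)=[CH:6]/[CH2:1][CH2:4]1`? One new bond closes, C1-C4, between the two methylene ends of the chain. C1-C6, C2-C4, C3-C10 and C11-C5 each drop to a single bond, while C6-C11, C5-C3 and C10-C2 each rise to a double bond. The open chain of eight carbons becomes an eight-membered ring, with the methyl group on C2 and the pyridine ring on C11. As drawn, from left to right, this step is an 8 pi electrocyclic ring closure of an octatetraene. The barrier is counted from the lowest conformer of the tetraene; the reactant end of the computed path is a coiled form of the chain that lies above that conformer, so a height counted from that end is smaller and is not the barrier of the reaction.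

A careful reader asks first what structures any energy for this step stands on. The saddle point and the minima on both sides were optimised at B3LYP-D3(BJ)/def2-SVP in the gas phase, and each further level is a single point on those geometries. So two questions stay open. How high is the barrier at the level of the geometry, and what height do the two further levels give for this same saddle point?

Any height needs its convention stated. Unless something else is named, barriers are counted from the reactant at its lowest located minimum and given in electronic energy, in the gas phase, at B3LYP-D3(BJ)/def2-SVP. For the level of the geometry, the calculation has a 10.2 kcal/mol barrier at B3LYP-D3(BJ)/def2-SVP in the gas phase, in electronic energy, above the reactant at its lowest located minimum. Is that figure safe to quote alone? A single point on the same structures yields a 13.0 kcal/mol barrier at M06-2X/def2-TZVP//B3LYP-D3(BJ)/def2-SVP in the gas phase, in electronic energy, above the reactant at its lowest located minimum. The remaining level yields a 13.2 kcal/mol barrier at ωB97X-D/def2-TZVP//B3LYP-D3(BJ)/def2-SVP in the gas phase, in electronic energy, above the reactant at its lowest located minimum.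

What about the far end of the path, the eight-membered ring itself? Its formation comes with a -15.5 kcal/mol reaction energy at B3LYP-D3(BJ)/def2-SVP in the gas phase, in electronic energy, between the reactant and the product, each at its lowest located minimum. The next level assigns a -17.1 kcal/mol reaction energy at M06-2X/def2-TZVP//B3LYP-D3(BJ)/def2-SVP in the gas phase, in electronic energy, between the reactant and the product, each at its lowest located minimum. The remaining level assigns a -18.7 kcal/mol reaction energy at ωB97X-D/def2-TZVP//B3LYP-D3(BJ)/def2-SVP in the gas phase, in electronic energy, between the reactant and the product, each at its lowest located minimum.

One thing still has to be known: what separates each barrier from the one at the level of the geometry? In electronic energy in the gas phase, the change from B3LYP-D3(BJ)/def2-SVP to M06-2X/def2-TZVP//B3LYP-D3(BJ)/def2-SVP raises the barrier, counted from the reactant at its lowest located minimum, by 2.8 kcal/mol. Next, in electronic energy in the gas phase, the change from B3LYP-D3(BJ)/def2-SVP to ωB97X-D/def2-TZVP//B3LYP-D3(BJ)/def2-SVP raises the barrier, counted from the reactant at its lowest located minimum, by 3.0 kcal/mol.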